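In `C[C:5](C)=[CH:9][N:6](O)[CH:4](C)[CH3:1]>>C[CH:4]=[CH2:1].C[CH:5](C)/[CH:9]=[N:6]/O`, one bond has to be made and two have to be broken: C5-H1 forms, and C1-H1 and C4-N6 break. Three further bonds change as drawn: C4-C1 rises to a double bond, N6-C9 rises to a double bond, and C5-C9 drops to a single bond. In the reactant `C[C:5](C)=[CH:9][N:6](O)[CH:4](C)[CH3:1]`, N6 carries a hydroxyl group, the isopropyl carbon C4 and the alkene carbon C9. C9 is doubly bonded to C5, which bears two methyl groups. C1 is one of the two methyl carbons on C4, and H1 is one of its hydrogens. So H1 has to move from C1 to C5. C1 keeps its other two hydrogens, and H1 becomes the one hydrogen on C5. C4 keeps its methyl group and its hydrogen, and C9 keeps its hydrogen.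

The product side holds two molecules: `[CH2:1]=[CH:4]C`, which contains C4 and C1, and `C[CH:5](C)/[CH:9]=[N:6]/O`, which contains C5, C9, N6 and H1. The hydroxyl group stays on N6 on both sides. In `C[CH:5](C)/[CH:9]=[N:6]/O`, N6 is bound only to C9 and to the hydroxyl oxygen. Taken in turn, C5, H1, C1, C4, N6 and C9 are the reacting atoms, and they form a ring of six atoms at the transition state.

Throughout, energies are given in electronic energy at B3LYP-D3(BJ)/def2-SVP in the gas phase, unless something else is named, and a barrier is counted from the minimum at the reactant end of the path. Here bond orders are Wiberg bond orders in the IAO basis and charges are IAO charges. The three bonds to look at are C4-N6, C1-H1 and C5-H1. In the calculation, at 2% of the stretch of the path in which the bonds change the electronic energy at B3LYP-D3(BJ)/def2-SVP in the gas phase is 21.1 kcal/mol above the minimum at the reactant end of the path, with C5-H1 at 2.15 Å (bond order 0.02), C1-H1 at 1.10 Å (0.93), C4-N6 at 1.70 Å (0.84).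

Where does the transition state lie? The transition state comes at 57% of the stretch of the path in which the bonds change. Judged by how far the bond changes have come, the transition state is central. How high does it stand? The calculation gives a barrier in electronic energy above the minimum at the reactant end of the path at B3LYP-D3(BJ)/def2-SVP in the gas phase that comes to 44.5 kcal/mol. Beside it stands a barrier in electronic energy above the minimum at the reactant end of the path at ωB97M-V/def2-TZVP//B3LYP-D3(BJ)/def2-SVP in the gas phase that comes to 54.3 kcal/mol. The path runs in one stage.

Look next at H1, which stands between C5 and C1. How do the bonds to H1 stand beyond the transition state? Along the computed path, at 75% of the stretch of the path in which the bonds change the electronic energy at B3LYP-D3(BJ)/def2-SVP in the gas phase is 30.1 kcal/mol above the minimum at the reactant end of the path, with C5-H1 at 1.12 Å (bond order 0.78), C1-H1 at 1.74 Å (0.11), C4-N6 at 2.46 Å (0.08). At 75% of that stretch the path is not yet at its end: the energy there lies 21.1 kcal/mol above the minimum at the product end of the path. The reaction has a reaction energy in electronic energy between the minima at the two ends of the path at B3LYP-D3(BJ)/def2-SVP in the gas phase that comes to 9.0 kcal/mol.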